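`CS[C:2](=[S:4])[O:9][C@@H:3](C(C)=O)[CH2:7]c1ccccc1`

An acetyl group sits on C3 and a phenyl group on the neighbouring C7 in the reaction `CS[C:2](=[S:4])[O:9][C@@H:3](C(C)=O)[CH2:7]c1ccccc1>>CS[C:2]([SH:4])=[O:9].CC(=O)/[CH:3]=[CH:7]/c1ccccc1`. As drawn, from left to right, this step is a Chugaev elimination. The reactant `CS[C:2](=[S:4])[O:9][C@H:3]([CH2:7]c1ccccc1)C(C)=O` is a xanthate: C2 bears a methylthio group, a double bond to S4 and a single bond to O9, and O9 links this unit to C3. C3 is a stereocentre, with O9, the acetyl group, C7 and one hydrogen as its four substituents. C7 is a methylene carbon that bears the phenyl group and two hydrogens, and H7 is one of these two. Along the drawn chain, five bonds separate S4 from H7, through C2, O9, C3 and C7. At the saddle point the reacting atoms form a ring of six atoms, and these are the same six: S4, C2, O9, C3, C7 and H7. One bond forms, H7-S4. Two bonds break, H7-C7 and C3-O9. C7-C3 rises to a double bond, O9-C2 rises to a double bond, and C2-S4 drops to a single bond. The methylthio group, the acetyl group and the phenyl group carry none of the changing bonds. The reactant gives two molecules. In `CS[C:2](=[O:9])[SH:4]`, C2 still bears the methylthio group, and S4 now bears the former H7. The second product, `CC(=O)/[CH:3]=[CH:7]/c1ccccc1`, is an alkene drawn trans, with one hydrogen on each of C3 and C7, and C3 is no longer a stereocentre. The geometries come from B3LYP-D3(BJ)/def2-SVP; the barriers, electronic energies in the gas phase, count from the reactant at its lowest located minimum. The barrier of this step: 35.1 kcal/mol at B3LYP-D3(BJ)/def2-SVP; 33.9 kcal/mol at B3LYP-D3(BJ)/def2-TZVP; the move, -1.2 kcal/mol. The class's own record, 73 steps computed alike: a median move of -1.6 kcal/mol, eight of ten from -2.3 kcal/mol to -0.9 kcal/mol: this step lies inside that span. Add the class's median to a barrier at B3LYP-D3(BJ)/def2-SVP: in eight of ten or more of these steps the sum lay within 0.7 kcal/mol of the barrier at B3LYP-D3(BJ)/def2-TZVP; on a next step of the class allow for as much. On this step itself 35.1 kcal/mol with the median added gives 33.5 kcal/mol, 0.4 kcal/mol from the 33.9 kcal/mol at B3LYP-D3(BJ)/def2-TZVP: within that allowance; with nothing added the two barriers lie 1.2 kcal/mol apart; this step is one of the 73 steps counted.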